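The bonds to be made and broken are read, by their atom labels, from the drawn reaction: `[N-:4]=[N+:1]=[O:2].O=C1N(C2CC2)C(=O)[CH:5]=[CH:6]1>>O=C1N(C2CC2)C(=O)[C@H:5]2[N:4]=[N:1][O:2][C@@H:6]12`. As drawn, from left to right, this step is a 1,3-dipolar cycloaddition of nitrous oxide to an alkene. Two bonds are new on the product side: O2-C6 and N4-C5. Each joins an end atom of nitrous oxide to one alkene carbon. The C5-C6 double bond drops to a single bond, and the O2-N1 double bond drops to a single bond. What is gone is one bond of each of these double bonds, and no pair of atoms comes apart. On the left, nitrous oxide is an open chain of three atoms, N4, N1 and O2, drawn with two double bonds, a formal negative charge on N4 and a formal positive charge on N1. O2 and N4 are each bonded to N1 alone. The other molecule is a five-membered cyclic imide whose ring nitrogen carries a cyclopropyl group and is bonded to two carbonyl carbons. C5 and C6 each bear one hydrogen and one of those carbonyl carbons. The product is bicyclic: the imide ring shares C5 and C6 with a five-membered ring of C5, N4, N1, O2 and C6, with a double bond between N4 and N1. It carries no formal charges, and C5 and C6 are drawn as stereocentres. One set of geometries, optimised at B3LYP-D3(BJ)/def2-SVP, serves both levels; all energies are electronic energies in the gas phase; reaction energies are differences between the separate, relaxed molecules of the two sides. From B3LYP/def2-SVP to B3LYP-D3(BJ)/def2-SVP this step's reaction energy goes from 1.3 kcal/mol to -3.2 kcal/mol; that is a shift of -4.5 kcal/mol; the two levels give the reaction energy opposite signs. In this class, with 152 steps counted, shifts run from -6.3 kcal/mol to -3.9 kcal/mol in eight cases of ten, with a median of -5.1 kcal/mol; this step is among those counted and lies inside that span. For a further step of this class, the estimate of the reaction energy at B3LYP-D3(BJ)/def2-SVP is the value at B3LYP/def2-SVP less 5.1 kcal/mol; 1.2 kcal/mol is the margin, as far as that span reaches from the median; the margin tells how well the one level can stand in for the other in this class, not how accurate either is. This step by the rule: 1.3 kcal/mol less 5.1 kcal/mol comes to -3.8 kcal/mol; the value computed at B3LYP-D3(BJ)/def2-SVP is -3.2 kcal/mol; the difference, 0.6 kcal/mol, is inside the margin.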